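`c1cc([C@@H:6]([CH3:9])[O:3][CH:2]=[O:8])ccn1`

We have to make H9-O8 and to break H9-C9 and C6-O3. Let us put the whole step on the board as drawn: `c1cc([C@@H:6]([CH3:9])[O:3][CH:2]=[O:8])ccn1>>c1cc([CH:6]=[CH2:9])ccn1.[O:3]=[CH:2][OH:8]`. As drawn, from left to right, this step is an ester pyrolysis (syn elimination of an acid from a carboxylic or carbonic ester).

Take the left side, `[CH3:9][C@@H:6]([O:3][CH:2]=[O:8])c1ccncc1`, and read it atom by atom. C6 carries the pyridine ring, the methyl carbon C9 and the oxygen O3. O3 is joined to C2, and C2 carries the second oxygen, O8, through a double bond. C2 also carries one hydrogen of its own, which stays on C2 on both sides. H9 is one of the three hydrogens on C9. On the right side stand two molecules, `[CH2:9]=[CH:6]c1ccncc1` and `[O:3]=[CH:2][OH:8]`. Comparing the two sides, C9-C6 rises to a double bond, O3-C2 rises to a double bond, and C2-O8 drops to a single bond. The former H9 is then bonded to O8, and O3 is gone from C6. Walk round H9, C9, C6, O3, C2 and O8, and the new bond H9-O8 closes these atoms into a ring of six atoms.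

The drawing gives us atoms and bonds and stops there: it carries no energies. Two things remain open: where on the path the transition state comes, and how high it stands.

We need our yardsticks on the board. Barriers are counted from the minimum at the reactant end of the path; unless something else is named they are given in electronic energy, in the gas phase, at B3LYP-D3(BJ)/def2-SVP. Bond orders are Wiberg bond orders in the IAO basis.

Now we walk the path from the reactant end, with our eyes on H9 and on C6-O3. In the calculation, 25% into the stretch of the path in which the bonds change, the electronic energy at B3LYP-D3(BJ)/def2-SVP in the gas phase stands at 26.4 kcal/mol above the minimum at the reactant end of the path; H9-O8 is 1.80 Å long (bond order 0.05), H9-C9 is 1.09 Å long (0.87), C6-O3 is 1.83 Å long (0.68).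

Where does the transition state lie? The transition state comes at 63% of the stretch of the path in which the bonds change. And how high does it stand? The calculation gives the climb as a 42.6 kcal/mol barrier in electronic energy above the minimum at the reactant end of the path at B3LYP-D3(BJ)/def2-SVP in the gas phase. Beside it stands a 48.2 kcal/mol barrier in electronic energy above the minimum at the reactant end of the path at ωB97M-V/def2-TZVP//B3LYP-D3(BJ)/def2-SVP in the gas phase. How far have the three forming and breaking bonds come there? The three forming and breaking bonds have made 52% of their change in bond order at the transition state, on average: by that measure (under 40% early, over 60% late) it is central; where it lies on the way, in per cent of the stretch, is another measure.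

We keep our eyes on H9, between C9 and O8, and on O3 at C6. 63% into the stretch of the path in which the bonds change, the electronic energy at B3LYP-D3(BJ)/def2-SVP in the gas phase stands at 42.6 kcal/mol above the minimum at the reactant end of the path; H9-O8 is 1.37 Å long (bond order 0.32), H9-C9 is 1.28 Å long (0.52), C6-O3 is 2.12 Å long (0.28). At 63% of that stretch the path is not yet at its end: the energy there lies 33.5 kcal/mol above the minimum at the product end of the path. The step carries a 9.1 kcal/mol reaction energy in electronic energy between the minima at the two ends of the path at B3LYP-D3(BJ)/def2-SVP in the gas phase.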